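`C/[CH:1]=[CH:4]/[CH:5]=[CH2:9].O=C(C(F)(F)F)[CH:7]=[CH2:2]`

Both reactions join the same partner, `[CH2:2]=[CH:7]C(=O)C(F)(F)F`, to a chain of four carbons, C1, C4, C5 and C9, through the same set of bond changes. C9 bonds to C2 and C1 bonds to C7, so a ring of six carbons closes. C5-C4 rises to a double bond, while C9-C5, C4-C1 and C2-C7 each drop to a single bond. What differs is the group on C1. The diene `[CH2:9]=[CH:5]/[CH:4]=[CH:1]/C` carries a methyl group there, and the diene `[CH2:9]=[CH:5]/[CH:4]=[CH:1]/Cl` carries a chloro group. C1 is an atom that gains a bond, so the change sits directly on one end of the new C1-C7 bond, while C9, at the other end of the chain, bears two hydrogens in both dienes.

Three questions stand open. How high is the barrier in each member? How far has each new bond come at the transition state? Where does each reaction end?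

Unless something else is named, an energy here is an electronic energy at ωB97M-V/def2-TZVP on geometries from B3LYP-D3(BJ)/def2-SVP in the gas phase, and a barrier is counted from the separated molecules. The members are compared by their exo transition states, and the endo ones are left out. For the change at C1, from the methyl member to the chloro member the barrier in electronic energy above the separated molecules at ωB97M-V/def2-TZVP//B3LYP-D3(BJ)/def2-SVP in the gas phase goes up by 1.4 kcal/mol, from 13.4 kcal/mol to 14.8 kcal/mol.

The transition states come next. The bond orders are of Wiberg's kind, in the IAO basis and the charges are IAO charges, at B3LYP-D3(BJ)/def2-SVP. The bond to inspect at the outset is C1-C7, which carries the group at one of its ends. In the computed structures, C1-C7 at the transition state of the methyl member, 2.80 Å, is longer than that bond at the transition state of the chloro member, 2.72 Å. Then comes C9-C2, the other new bond, at the other end of the chain. For this bond and for three of the reacting carbons, the two members are about the same in the C9-C2 distance, the charge on C9, the charge on C2 and the charge on C7, all at the transition state. Each member's own pair of new bonds remains to be compared. Which of the two has come further? At the transition state of the methyl member, C9-C2 is further along than C1-C7, and at the transition state of the chloro member, C1-C7 is less advanced than C9-C2. Along the path, the transition state is early in both members. The charge on the carbon that bears the group is the remaining contrast: the charge on C1 at the transition state of the methyl member, -0.06 e, is more positive than that at the transition state of the chloro member, -0.12 e.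

The products hold the varied group on C1 and the trifluoromethyl ketone on C7, neighbours on the ring, with the double bond between C4 and C5. For the end of the step, the reaction energy in electronic energy between the separate, relaxed molecules of the two sides at ωB97M-V/def2-TZVP//B3LYP-D3(BJ)/def2-SVP in the gas phase for the methyl member, -46.0 kcal/mol, is higher than that for the chloro member, -47.4 kcal/mol. Each barrier has a second value at the level that supplied the geometries. The barrier in electronic energy above the separated molecules at B3LYP-D3(BJ)/def2-SVP in the gas phase for the methyl member, 4.7 kcal/mol, is lower than that for the chloro member, 6.1 kcal/mol. And the C1-C7 distance at the transition state beside the barrier?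

In this pair the lower barrier in electronic energy above the separated molecules at ωB97M-V/def2-TZVP//B3LYP-D3(BJ)/def2-SVP in the gas phase goes with the longer C1-C7 distance at the transition state.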